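Which bonds, named by their atom labels, have to be made and broken in `N#Cc1cccc([C:2]([CH:3]=[CH2:4])=[N+:5]=[N-:9])c1>>N#Cc1cccc([C:2]2=[CH:3][CH2:4][N:9]=[N:5]2)c1`? The step drawn here, read from left to right, is a 1,5-electrocyclisation of a vinyldiazo compound to a 3H-pyrazole. One bond has to be made, C4-N9, and the drawing has no bond that is broken outright. The reactant is a vinyldiazo compound. Its C2 carries three groups: a diazo unit, in which N5 bears the formal positive charge and the terminal N9 the formal negative charge; a vinyl group made up of C3 and C4; and a benzene ring. That benzene ring has a cyano group meta to C2. In the vinyl group, C3 bears one hydrogen and the terminal C4 bears two. The product contains a five-membered ring with two adjacent nitrogens and no formal charges. Its ring runs from C2 through C3, C4, N9 and N5 and back to C2. C3-C4 drops to a single bond and C2-C3 rises to a double bond. C2 is doubly bonded to N5 in the reactant and singly bonded to it in the product. C4 is a methylene carbon in the product, bonded to C3 and N9. The energies are electronic, in the gas phase; only the level of the energy changes: the geometries are those of B3LYP-D3(BJ)/def2-SVP; reaction energies are differences between the reactant and the product, each at its lowest located minimum. This step's reaction energy reads -8.6 kcal/mol at B3LYP-D3(BJ)/def2-SVP and -15.4 kcal/mol at ωB97M-V/def2-TZVP, a shift of -6.8 kcal/mol. Among the 97 steps counted for this class, the shift has a median of -6.7 kcal/mol, eight of ten from -7.8 kcal/mol to -5.7 kcal/mol; this step, one of those counted, lies inside that span. With a further step of this class in hand, the class's rule gives its reaction energy at ωB97M-V/def2-TZVP as the one at B3LYP-D3(BJ)/def2-SVP less 6.7 kcal/mol, allowing 1.1 kcal/mol, that span's farthest reach from its median; the margin tells how well the one level can stand in for the other in this class, not how accurate either is. On this step: -8.6 kcal/mol less 6.7 kcal/mol gives -15.3 kcal/mol; the calculation at ωB97M-V/def2-TZVP has -15.4 kcal/mol; 0.1 kcal/mol apart, inside the margin.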